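On the left stand two molecules. In `FC(F)(F)[C:2]#[N+:9][S-:4]` the trifluoromethyl group sits on C2, C2 is triple-bonded to N9, and N9 carries a positive formal charge and the terminal S4, which carries a negative one. In the ketone `CC[C:1](C1CC1)=[O:3]` the carbonyl carbon C1 bears an ethyl group and a cyclopropyl ring, and O3 is its carbonyl oxygen. On the right stands one molecule, `CC[C@:1]1(C2CC2)[S:4][N:9]=[C:2](C(F)(F)F)[O:3]1`. The step drawn here, read from left to right, is a 1,3-dipolar cycloaddition of a nitrile sulfide to a carbonyl group.

The product is a five-membered ring of one oxygen, one sulfur, one nitrogen and two carbons. Two bonds are new: C2-O3 joins the nitrile carbon to the ketone oxygen, and S4-C1 joins the sulfur to the carbonyl carbon. No bonded pair on the left is apart on the right. C2-N9, a triple bond on the left, is a double bond in the ring. O3-C1 drops to a single bond. N9 and S4 carry no formal charge in the product. In the ring, C2 bears the trifluoromethyl group, O3 and N9. C1 bears O3, S4, the ethyl group and the cyclopropyl ring, four different groups, and is drawn as a stereocentre of one configuration.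

One set of geometries, optimised at B3LYP-D3(BJ)/def2-SVP, serves both levels; by reaction energy is meant the difference between the separate, relaxed molecules of the two sides; electronic energies in the gas phase are used throughout. The reaction energy of this step is -25.5 kcal/mol at B3LYP/def2-SVP, -35.1 kcal/mol at B3LYP-D3(BJ)/def2-SVP, a shift of -9.6 kcal/mol. In this class, with 63 steps counted, the same change of level shifts the reaction energy by -7.3 kcal/mol in the median, by -9.4 kcal/mol to -5.6 kcal/mol in eight of ten; among those counted, this step lies under that span. For a further step in this class, the reaction energy at B3LYP-D3(BJ)/def2-SVP is estimated as the one at B3LYP/def2-SVP less 7.3 kcal/mol, with a margin of 2.1 kcal/mol (how far that span reaches from its median); such a margin covers the move from one level to the other and says nothing of the error left at the second. Applied to this step, the rule turns -25.5 kcal/mol into -32.8 kcal/mol (less 7.3 kcal/mol); the value computed at B3LYP-D3(BJ)/def2-SVP is -35.1 kcal/mol; the two values lie 2.3 kcal/mol apart, outside the margin. B3LYP-D3(BJ)/def2-SVP puts this step's reaction energy too high: on the same geometries ωB97M-V/def2-TZVP gives -43.8 kcal/mol.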